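I look at the drawing before anything else: `Cl/[CH:8]=[CH:2]/[CH2:3][N:1]=[N+:7]=[N-:4]>>Cl[C@H:8]([N:4]=[N+:7]=[N-:1])[CH:2]=[CH2:3]`. On the left, chlorine sits on C8, an alkene carbon, and C8 is double-bonded to C2. C2 is joined to the methylene carbon C3, and C3 carries the azide through N1. The azide chain runs N1, N7, N4, with N4 as its terminal atom. On the right, C8 holds its chlorine and its hydrogen, and it now carries N4 as well. The azide has moved to the other end of the three-carbon unit, and C3 has become a terminal methylene.

I list the changes. N4-C8 forms. N1-C3 breaks. C2-C8 drops to a single bond. C3-C2 rises to a double bond. C8 ends up with four different groups.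

The step drawn here, read from left to right, is a [3,3]-sigmatropic shift of an allylic azide (Winstein rearrangement).

The drawing stops there, and three things stay open for me. How high is the saddle point? From which point do I count it? How far does the number move when the level of theory changes?

I need an energy now: barriers are counted from the reactant at its lowest located minimum; unless something else is named they are given in electronic energy, in the gas phase, at ωB97M-V/def2-TZVP//B3LYP-D3(BJ)/def2-SVP. The calculation finds a barrier of 29.6 kcal/mol in electronic energy above the reactant at its lowest located minimum at ωB97M-V/def2-TZVP//B3LYP-D3(BJ)/def2-SVP in the gas phase. I take that as my reference.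

Now the zero. This step has one reactant molecule. I also write down a barrier of 29.6 kcal/mol in electronic energy above the minimum at the reactant end of the path at ωB97M-V/def2-TZVP//B3LYP-D3(BJ)/def2-SVP in the gas phase.

Next the level. With the saddle point and the minima on both sides kept as optimised at B3LYP-D3(BJ)/def2-SVP, the barrier in electronic energy above the reactant at its lowest located minimum in the gas phase comes to 27.1 kcal/mol at B3LYP-D3(BJ)/def2-SVP, 24.6 kcal/mol at B3LYP-D3(BJ)/6-31G(d), 28.1 kcal/mol at PBE0-D3(BJ)/def2-TZVP, 31.4 kcal/mol at ωB97X-D/6-311+G(d,p) and 29.6 kcal/mol at ωB97M-V/def2-TZVP.

I go through the shifts one at a time. In electronic energy in the gas phase, the change from B3LYP-D3(BJ)/def2-SVP to B3LYP-D3(BJ)/6-31G(d)//B3LYP-D3(BJ)/def2-SVP lowers the barrier, counted from the reactant at its lowest located minimum, by 2.5 kcal/mol. Then I take the second shift. In electronic energy in the gas phase, the change from B3LYP-D3(BJ)/def2-SVP to ωB97X-D/6-311+G(d,p)//B3LYP-D3(BJ)/def2-SVP raises the barrier, counted from the reactant at its lowest located minimum, by 4.3 kcal/mol.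

Where does the step lead? The step has a reaction energy in electronic energy between the minima at the two ends of the path at B3LYP-D3(BJ)/def2-SVP in the gas phase that comes to -0.1 kcal/mol. The path shows a reaction energy in electronic energy between the minima at the two ends of the path at ωB97M-V/def2-TZVP//B3LYP-D3(BJ)/def2-SVP in the gas phase that comes to -0.3 kcal/mol.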